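Start with the drawings. The diazo compound is `O=S(=O)(c1ccccc1)[CH:1]=[N+:2]=[N-:5]`: C1 carries one hydrogen and a phenylsulfonyl group, with the sulfur bonded straight to C1, and C1 is double-bonded to N2, which is double-bonded to the terminal N5. The alkyne is `N#CC[C:8]#[CH:4]`: C4 is the terminal carbon with its hydrogen, C8 is the internal carbon, and C8 bears a methylene that leads on to a cyano group. The sulfonyl group stands on one end of the three-atom diazo unit, and N5 at the other end has no substituent. The cyanomethyl group stands on one end of the alkyne, and C4 at the other end has only its hydrogen.

Two orientations can close the ring. Either way, the drawn product has a five-membered ring of C1, N2, N5 and the two alkyne carbons, with a new bond at each end of the diazo unit. In the substituted carbon at carbon path, `O=S(=O)(c1ccccc1)[CH:1]=[N+:2]=[N-:5].N#CC[C:8]#[CH:4]>>N#CC[C:8]1=[CH:4][N:5]=[N:2][C@H:1]1S(=O)(=O)c1ccccc1`, C1-C8 forms and N5-C4 forms, giving `N#CCC1=CN=N[C@H]1S(=O)(=O)c1ccccc1`. In the substituted carbon at nitrogen path, `O=S(=O)(c1ccccc1)[CH:1]=[N+:2]=[N-:5].N#CC[C:8]#[CH:4]>>N#CC[C:8]1=[CH:4][C@@H:1](S(=O)(=O)c2ccccc2)[N:2]=[N:5]1`, C1-C4 forms and N5-C8 forms, giving `N#CC[C:8]1=[CH:4][C@@H:1](S(=O)(=O)c2ccccc2)[N:2]=[N:5]1`. In both, C1-N2 drops to a single bond and the two alkyne carbons end up joined by a double bond. The sulfonyl group stays on C1 and the cyanomethyl group stays on C8. With C1-C8 the sulfonyl-bearing carbon is bonded to the cyanomethyl-bearing carbon in the ring; with C1-C4 it is bonded to the carbon holding a hydrogen.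

What should happen, going by the structures alone? The forecaster reasoned that C1 would be the nucleophilic end of the dipole and N5 the electrophilic end. It thought that the sulfonyl group would make the carbon end the encumbered end of the dipole. It reasoned that the cyanomethyl group would give C4 the larger orbital amplitude for accepting C1 and would make C8 the encumbered alkyne carbon. The forecaster argued that C1 should bond to C4 with the slim N5 going to C8. The forecaster judged that C1 on C8 would put both substituents on adjacent atoms of the forming ring and would pair the nucleophilic end with the less receptive alkyne carbon. The forecaster expected that the substituted carbon at nitrogen path would have the lower barrier.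

Unless something else is named, an energy here is an electronic energy at ωB97M-V/def2-TZVP on geometries from B3LYP-D3(BJ)/def2-SVP in the gas phase, and a barrier is counted from the separated molecules. On the two orientations, the blind forecast that the substituted carbon at nitrogen path would have the lower barrier does not hold: the barrier in electronic energy above the separated molecules at ωB97M-V/def2-TZVP//B3LYP-D3(BJ)/def2-SVP in the gas phase on the substituted carbon at carbon path, 16.2 kcal/mol, and that on the substituted carbon at nitrogen path, 15.2 kcal/mol, are about the same.

The gap by itself: the barrier in electronic energy above the separated molecules at ωB97M-V/def2-TZVP//B3LYP-D3(BJ)/def2-SVP in the gas phase of the substituted carbon at nitrogen path and that of the substituted carbon at carbon path lie 1.0 kcal/mol apart, which counts as about the same. The substituted carbon at nitrogen path and the substituted carbon at carbon path lie too close to name a winner. A second pair of barriers, for later comparison: the barrier in electronic energy above the separated molecules at B3LYP-D3(BJ)/def2-SVP in the gas phase on the substituted carbon at carbon path, 9.0 kcal/mol, and that on the substituted carbon at nitrogen path, 8.6 kcal/mol, are about the same. Turning to the product side, the reaction energy in electronic energy between the separate, relaxed molecules of the two sides at ωB97M-V/def2-TZVP//B3LYP-D3(BJ)/def2-SVP in the gas phase on the substituted carbon at carbon path, -58.2 kcal/mol, and that on the substituted carbon at nitrogen path, -58.4 kcal/mol, are about the same.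

Now the saddle points. In each transition state the reacting atoms form a ring of five: C1, N2, N5, C4 and C8. How far along are the new bonds at each one? The bond orders are of Wiberg's kind, in the IAO basis, at B3LYP-D3(BJ)/def2-SVP. Taking the paths one at a time, C1-C8 has made 28% of its change in bond order at the transition state of the substituted carbon at carbon path, and N5-C4 has made 24% of its change in bond order. At the transition state of the substituted carbon at carbon path, C1-C8 and N5-C4 are about equally far along. Over to the other orientation: C1-C4 has made 29% of its change in bond order at the transition state of the substituted carbon at nitrogen path, and N5-C8 has made 21% of its change in bond order. Setting the two pairs side by side, the mean share of their change in bond order that the two forming bonds have made at the transition state of the substituted carbon at carbon path, 26%, and that at the transition state of the substituted carbon at nitrogen path, 25%, are about the same. As for the position of the saddle point along the path, the transition state is early in both paths. One more number to keep for each structure is how evenly the two new bonds share the change: the synchronicity at the transition state of the substituted carbon at nitrogen path, 0.84, is smaller than that at the transition state of the substituted carbon at carbon path, 0.93.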